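What could the forecaster see, and what stayed hidden from it? It had the structures, the bonds that change, the level and the medium. It had no number from any calculation: no energy, no distance, no orbital. So the honest place to begin is the drawing, `FC(F)(F)[C:4]#[N+:1][O-:7].C=CCN1C(=O)[CH:3]=[CH:6]C1=O>>C=CCN1C(=O)[C@@H:3]2[C:4](C(F)(F)F)=[N:1][O:7][C@@H:6]2C1=O`.

The step drawn here, read from left to right, is a 1,3-dipolar cycloaddition of a nitrile oxide to an alkene. Partner A is `[O-:7][N+:1]#[C:4]C(F)(F)F`, which bears N1, C4 and O7, and partner B is `C=CCN1C(=O)[CH:3]=[CH:6]C1=O`, which bears C3 and C6.

What does the drawing itself show? In partner A, C4 bears the trifluoromethyl group and is triply bonded to N1, and N1 carries O7. N1 has a formal positive charge and O7 a formal negative one. In partner B, C3 and C6 are joined by a double bond in a five-membered ring. Each of them is bonded to a carbonyl carbon, and the ring nitrogen bears an allyl group. Two bonds form, C4-C3 and O7-C6. C3-C6 drops to a single bond, and C4-N1 drops from a triple to a double bond. The product carries a new five-membered ring of C3, C4, N1, O7 and C6, fused to the old one.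

What can be inferred from that alone? The forecaster reasoned that the trifluoromethyl group would make C4 strongly electrophilic. The forecaster thought that two flanking carbonyl groups would leave the C3-C6 double bond electron poor and weak. The forecaster expected both features to ease the addition. It argued that a high-energy dipole and a pi bond would give way to two sigma bonds and a ring. The forecaster inferred that the transition state should come early. It expected both forming bonds to be long at that point, with the carbon-oxygen distance somewhat longer than the carbon-carbon one. The forecaster concluded with one figure for the barrier and one for each distance.

Now each of these needs checking, and an energy means nothing until its terms are fixed: unless something else is named, an energy here is an electronic energy at PBE0-D3(BJ)/def2-TZVP on geometries from B3LYP-D3(BJ)/def2-SVP in the gas phase and a barrier is counted from the separated molecules.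

Does an intermediate lie between the two sides? The path runs in one stage. How far apart in energy are those two sides? Between them the calculation finds a reaction energy of -50.0 kcal/mol at PBE0-D3(BJ)/def2-TZVP//B3LYP-D3(BJ)/def2-SVP in the gas phase, in electronic energy, between the separate, relaxed molecules of the two sides.

Which pair of frontier orbitals lies closer? The gap from the HOMO of partner B to the LUMO of partner A at B3LYP-D3(BJ)/def2-SVP, 6.5 eV, is larger than the gap from the HOMO of partner A to the LUMO of partner B at B3LYP-D3(BJ)/def2-SVP, 5.5 eV.

What does reaching the transition state cost each partner, and what does their contact pay back? The 16.2 kcal/mol of electronic energy to distort partner A, the 4.2 kcal/mol of electronic energy to distort partner B and the electronic interaction energy of -16.0 kcal/mol between them add up to the barrier of 4.4 kcal/mol in electronic energy above the separated molecules at B3LYP-D3(BJ)/def2-SVP in the gas phase.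

That figure comes from a single method and from isolated molecules, so two questions remain open. What does a continuum of solvent do to it? Going from the gas phase to the SMD (solvation model based on density) continuum model of acetonitrile at B3LYP-D3(BJ)/def2-SVP, in electronic energy, raises the barrier, counted from the separated molecules, by 1.5 kcal/mol, and going from the gas phase to the SMD (solvation model based on density) continuum model of toluene at B3LYP-D3(BJ)/def2-SVP, in electronic energy, raises the barrier, counted from the separated molecules, by 1.8 kcal/mol.

How much does the gas-phase number move from one method to the next? Level after level on the same structures (the saddle point and the minima on both sides, from B3LYP-D3(BJ)/def2-SVP), the barrier in electronic energy above the separated molecules in the gas phase reads 4.4 kcal/mol at B3LYP-D3(BJ)/def2-SVP, 10.1 kcal/mol at B3LYP/6-31G(d), 8.4 kcal/mol at B3LYP-D3(BJ)/def2-TZVP, 4.7 kcal/mol at PBE0-D3(BJ)/def2-SVP and 8.1 kcal/mol at PBE0-D3(BJ)/def2-TZVP. The blind forecast of 12.0 kcal/mol for the barrier in electronic energy above the separated molecules at PBE0-D3(BJ)/def2-TZVP//B3LYP-D3(BJ)/def2-SVP in the gas phase lies 3.9 kcal/mol over the calculated value.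

Energy is only one part of the question, so turn to the geometry. How far apart are the atoms of the first new bond? The optimised structure has a C4-C3 distance of 2.18 Å at the transition state. The forecast of 2.20 Å for C4-C3 is 0.02 Å longer than the calculated value and counts as a hit.

And across the second new bond? Here the calculation shows an O7-C6 distance of 2.38 Å. The forecast of 2.35 Å for O7-C6 is 0.03 Å shorter than the calculated value and counts as a hit.

Those distances mean little without their end points, and the path closes with a C4-C3 distance of 1.51 Å at the product end of the path and an O7-C6 distance of 1.45 Å.

How far along the path does the saddle point stand? The measure for that is bonding, and the bond orders are of Wiberg's kind, in the IAO basis, at B3LYP-D3(BJ)/def2-SVP. The new bonds stand at a bond order of 0.29 for C4-C3 at the transition state and a bond order of 0.20 for O7-C6. Inside the partners, the calculation shows a bond order of 2.08 for C4-N1, a bond order of 1.58 for C3-C6 and a bond order of 1.48 for O7-N1.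

What remains is to set these against the product. C4-C3 has covered 30% of the way to its product bond order at the transition state, and O7-C6 has covered 22% of the way to its product bond order. The two forming bonds have made 26% of their change in bond order on average. The blind forecast that the transition state would be early holds: the saddle point is early.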